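`Brc1ccc([CH2:2][C:4][Cl:7])cc1`

What does the group on C2 do to the barrier when H2 moves from C2 over to C4? Start with the 4-bromophenyl member, drawn with its labels: `Brc1ccc([CH2:2][C:4][Cl:7])cc1>>Brc1ccc(/[CH:2]=[CH:4]\[Cl:7])cc1`. The dimethoxymethyl member runs through the same step: `COC(OC)[CH2:2][C:4]Cl>>COC(OC)/[CH:2]=[CH:4]\Cl`. Read the drawings first. At the start, C4 has two neighbours, the chlorine and C2, and carries no hydrogen. C2 carries two hydrogens and the varied group. At the end, C4 holds the former H2, and C2 has kept one hydrogen. One bond forms, H2-C4, and one breaks, H2-C2, and C2-C4 rises to a double bond in the same step.

The one change between the two reactions is the group on C2, 4-bromophenyl in one and dimethoxymethyl in the other. It stands directly on an atom that gives up a bond, and one atom away from the atom that takes H2 up. Two questions for these notes. How high is the barrier with each group? And what does each transition state look like?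

Convention, for later reference: unless something else is named, barriers are counted from the reactant at its lowest located minimum and given in electronic energy, in the gas phase, at ωB97M-V/def2-TZVP//B3LYP-D3(BJ)/def2-SVP. Swapping the groups on C2, from the dimethoxymethyl member to the 4-bromophenyl member the barrier in electronic energy above the reactant at its lowest located minimum at ωB97M-V/def2-TZVP//B3LYP-D3(BJ)/def2-SVP in the gas phase goes down by 1.2 kcal/mol, from 11.5 kcal/mol to 10.3 kcal/mol.

On to the transition states, with one more definition for the record: by bond order is meant the Wiberg bond order in the IAO basis, by charge the IAO charge, at B3LYP-D3(BJ)/def2-SVP. The group stands on C2. The bond to ask about is therefore H2-C2, then H2-C4 on the neighbouring atom. How far has this pair come in each member? The calculation has it that the mean share of their change in bond order that the two forming and breaking bonds have made at the transition state of the dimethoxymethyl member, 46%, is larger than that at the transition state of the 4-bromophenyl member, 39%. As for the place on the path, the transition state of the dimethoxymethyl member is central, and the transition state of the 4-bromophenyl member is early. Next, the reacting atoms and the evenness of the bond changes: the two members are about the same in the charge on H2, the charge on C2, the charge on C4 and the synchronicity, all at the transition state.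

Where does each step end? Both end at a drawn C2-C4 double bond with the chlorine and the former H2 on C4. For that end point, the reaction energy in electronic energy between the reactant and the product, each at its lowest located minimum at ωB97M-V/def2-TZVP//B3LYP-D3(BJ)/def2-SVP in the gas phase for the dimethoxymethyl member, -57.4 kcal/mol, is higher than that for the 4-bromophenyl member, -59.2 kcal/mol.

Finally, from the geometry's own level, the barrier in electronic energy above the reactant at its lowest located minimum at B3LYP-D3(BJ)/def2-SVP in the gas phase for the dimethoxymethyl member, 11.8 kcal/mol, is higher than that for the 4-bromophenyl member, 9.6 kcal/mol.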